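Start with what sits on the reacting atoms in `c1ccc([N+:4](=[CH2:7])[O-:5])cc1.Fc1cccc([C:3]#[CH:9])c1>>Fc1cccc([C:3]2=[CH:9][O:5][N:4](c3ccccc3)[CH2:7]2)c1`. N4 carries a phenyl ring besides O5 and C7, and it bears the formal positive charge while O5 bears the negative one. C7 is a bare methylene end with two hydrogens. On the other molecule C3 carries a benzene ring with a fluorine meta to the triple bond, and C9 carries a single hydrogen. C7-C3 and O5-C9 are the two bonds that form. C7-N4 drops to a single bond, and C3-C9 ends up drawn as a double bond. In the product a ring of five atoms holds C3, C9, O5, N4 and C7, with the fluorinated ring on C3 and the phenyl ring on N4.

The step drawn here, read from left to right, is a 1,3-dipolar cycloaddition of a nitrone to an alkyne.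

How high should the climb be, judging from these structures? The forecaster reasoned that an alkyne should be a poorer partner than an alkene because the approach would have to bend a linear triple bond. It judged that the meta fluorine would do little to activate the alkyne. A barrier somewhat above that of a nitrone meeting an alkene was expected.

And how much energy should the step give back? The forecaster reasoned that trading the triple bond and the nitrone double bond for two new sigma bonds and a ring double bond should be exothermic. It expected more release than in the alkene case because the alkyne pi bond would be weaker and the product double bond would regain conjugation with the aryl ring. It thought that the lost dipolar stabilisation of the nitrone would take a part of that back.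

What does the saddle point cost? Energies are given in electronic energy at ωB97M-V/def2-TZVP//B3LYP-D3(BJ)/def2-SVP in the gas phase and a barrier is counted from the separated molecules, unless something else is named. The climb to the transition state, where the reacting atoms form a ring of five atoms, comes out as a barrier of 10.3 kcal/mol above the separated molecules, in electronic energy at ωB97M-V/def2-TZVP//B3LYP-D3(BJ)/def2-SVP in the gas phase. The blind forecast of 21.0 kcal/mol for the barrier in electronic energy above the separated molecules at ωB97M-V/def2-TZVP//B3LYP-D3(BJ)/def2-SVP in the gas phase proved 10.7 kcal/mol too high.

From where is that climb counted? The two partners also form a complex at the reactant end of the path, and this minimum is a starting point of its own. From there the calculation has a barrier of 17.5 kcal/mol above the complex of the two partners, in electronic energy at ωB97M-V/def2-TZVP//B3LYP-D3(BJ)/def2-SVP in the gas phase. Counted from the complex of the two partners the barrier in electronic energy at B3LYP-D3(BJ)/def2-SVP in the gas phase is 9.3 kcal/mol higher than counted from the separated molecules. One caution: in a basis of this size each partner borrows the other's basis functions once the two are close, which lowers the complex and the transition state by a few kcal/mol against the separated molecules (basis-set superposition).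

How far does the number move with the level of theory? The barrier in electronic energy above the separated molecules in the gas phase, always with the saddle point and the minima on both sides as optimised at B3LYP-D3(BJ)/def2-SVP, comes to 5.7 kcal/mol at B3LYP-D3(BJ)/def2-SVP, 9.8 kcal/mol at B3LYP-D3(BJ)/def2-TZVP, 7.9 kcal/mol at M06-2X/6-31G(d), 11.1 kcal/mol at ωB97X-D/6-311+G(d,p) and 10.3 kcal/mol at ωB97M-V/def2-TZVP. Against the level of the geometry, going from B3LYP-D3(BJ)/def2-SVP to B3LYP-D3(BJ)/def2-TZVP//B3LYP-D3(BJ)/def2-SVP, in electronic energy in the gas phase, raises the barrier, counted from the separated molecules, by 4.1 kcal/mol. A second comparison has the same start: going from B3LYP-D3(BJ)/def2-SVP to M06-2X/6-31G(d)//B3LYP-D3(BJ)/def2-SVP, in electronic energy in the gas phase, raises the barrier, counted from the separated molecules, by 2.2 kcal/mol. The third runs from there as well: going from B3LYP-D3(BJ)/def2-SVP to ωB97X-D/6-311+G(d,p)//B3LYP-D3(BJ)/def2-SVP, in electronic energy in the gas phase, raises the barrier, counted from the separated molecules, by 5.4 kcal/mol.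

Where does the step lead? The step has a reaction energy of -53.4 kcal/mol between the separate, relaxed molecules of the two sides, in electronic energy at ωB97M-V/def2-TZVP//B3LYP-D3(BJ)/def2-SVP in the gas phase. The blind forecast of -36.0 kcal/mol for the reaction energy in electronic energy between the separate, relaxed molecules of the two sides at ωB97M-V/def2-TZVP//B3LYP-D3(BJ)/def2-SVP in the gas phase proved 17.4 kcal/mol too high. The path has a reaction energy of -46.3 kcal/mol between the minima at the two ends of the path, in electronic energy at ωB97M-V/def2-TZVP//B3LYP-D3(BJ)/def2-SVP in the gas phase. It also carries a reaction energy of -46.3 kcal/mol between the minima at the two ends of the path, in electronic energy at B3LYP-D3(BJ)/def2-SVP in the gas phase.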